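`C[CH:5](C)[C:9](=[O:8])[N-:3][N+:6](C)(C)C`

The starting molecule carries an isopropyl group on the carbonyl carbon C9, attached through its central carbon C5, and three methyl groups on the positively charged N6, which is joined to the negatively charged N3: `C[CH:5](C)[C:9](=[O:8])[N-:3][N+:6](C)(C)C>>C[CH:5](C)[N:3]=[C:9]=[O:8].C[N:6](C)C`. As drawn, from left to right, this step is a Curtius-type rearrangement of an N-acyl aminimide, the carbon group passing from the acyl carbon to nitrogen as the tertiary amine leaves. N3 stands between C9 and N6 and carries no hydrogen. The two formal charges sit on neighbouring nitrogens and cancel, leaving the molecule neutral overall. C9 has three neighbours: O8, C5 and N3. C5 bears one hydrogen and two methyl groups. Two bonds break, C5-C9 and N3-N6, and one bond forms, C5-N3. C9-N3 rises to a double bond. One molecule goes in and two come out. One product is the isocyanate `C[CH:5](C)[N:3]=[C:9]=[O:8]`, in which N3 bears the isopropyl group and C9 bears only N3 and O8, each by a double bond. The other product is the neutral tertiary amine `C[N:6](C)C`, with N6 carrying three methyl groups and no formal charge. The two barriers told here count from the reactant at its lowest located minimum; in this class one molecule passes through the saddle point; all at B3LYP-D3(BJ)/def2-SVP in the gas phase, the geometries and harmonic frequencies too. At absolute zero the vibrations still hold energy, the zero-point energy; its change up to the saddle point corrects the electronic barrier. This step's barrier is 30.6 kcal/mol in electronic energy and 26.7 kcal/mol with zero-point energy: a correction of -3.9 kcal/mol. Among 33 steps of this class the correction runs from -4.2 kcal/mol to -3.9 kcal/mol in four cases of five, with -4.0 kcal/mol as its median; the step told here lies at the upper end of that range. The electronic barrier of a further step, lowered by 4.0 kcal/mol, estimates the barrier with zero-point energy; the margin, 0.2 kcal/mol, was enough for at least four in five counted steps. Checked on this step itself: 26.6 kcal/mol from the rule, 26.7 kcal/mol from the calculation, a distance of 0.1 kcal/mol, inside the margin.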